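`N#C[C:3]1=[CH:4][CH2:8][S:5](=O)(=O)[CH2:9][CH:10]=[CH:1]1>>N#C/[C:3]([CH:4]=[CH2:8])=[CH:1]/[CH:10]=[CH2:9].O=[S:5]=O`

`N#Cc1cccc([C:3]2=[CH:4][CH2:8][S:5](=O)(=O)[CH2:9][CH:10]=[CH:1]2)c1>>N#Cc1cccc(/[C:3]([CH:4]=[CH2:8])=[CH:1]/[CH:10]=[CH2:9])c1.O=[S:5]=O`

The pair shown is made of two reactions of a single class: from left to right as drawn, a cheletropic loss of sulfur dioxide from a 2,7-dihydrothiepine 1,1-dioxide to a hexa-1,3,5-triene whose middle double bond is cis along the chain each time.

Both reactions start from the same ring skeleton and end with the same small molecule. On the left-hand side of each stands one seven-membered ring of six carbons and one sulfur: S5 carries its two oxygens and is joined to the methylene carbons C8 and C9, C3 is double-bonded to C4, C1 is double-bonded to C10, and C3 is singly bonded to C1. On the right-hand side stand two molecules: sulfur dioxide, which holds S5, and an open chain of six carbons running C8, C4, C3, C1, C10, C9.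

The bond changes are the same for both members. C8-S5 and C9-S5 break, and the ring is gone. C8-C4, C3-C1 and C10-C9 each rise to a double bond, while C4-C3 and C1-C10 each drop to a single bond.

One group is changed. The cyano member has a cyano group on C3, bonded through its carbon. The 3-cyanophenyl member has a benzene ring there, bonded through a ring carbon and bearing a cyano group of its own. On both sides the group sits on C3, an atom whose bonds change: on the right, C3 is one end of the middle double bond of the chain. On the left, C3 and S5 are separated by C4 and C8 one way round the ring, and by C1, C10 and C9 the other.

Which member has the lower, that is the more negative, reaction energy is said only for differences above 1.0 kcal/mol; one definition serves both members: right-hand side less left-hand side, taken between the separate, relaxed molecules of the two sides; structures are not part of the comparison: reactants and products are those of B3LYP-D3(BJ)/def2-SVP, and so are the harmonic frequencies; the level B3LYP-D3(BJ)/def2-SVP and the gas phase are common to the four reaction energies; in the free energies the temperature is 298.15 K and each molecule is an ideal gas at 1 atm; two product molecules have more free motion than the one reactant had, and only the free energy counts that gain of entropy.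

In electronic energy the reaction energy of the cyano member is 8.8 kcal/mol and that of the 3-cyanophenyl member 13.1 kcal/mol; the two differ by 4.3 kcal/mol, with the cyano member the lower.

In free energy, -8.9 kcal/mol is computed as the reaction energy of the cyano member, -4.8 kcal/mol as that of the 3-cyanophenyl member; the two differ by 4.1 kcal/mol, with the cyano member the lower.

The difference, the 3-cyanophenyl member's reaction energy less the cyano member's, is what a formal exchange would cost or give: the 3-cyanophenyl member's reaction forwards together with the cyano member's backwards.

From electronic energy to free energy, -17.7 kcal/mol is the shift of the cyano member's reaction energy and -17.9 kcal/mol that of the 3-cyanophenyl member's; that takes the difference from +4.3 kcal/mol to +4.1 kcal/mol: a change of 0.2 kcal/mol.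

For 128 pairs from 92 reactions of the class, by size, reaction energies shift by 17.9 kcal/mol in the median and differences change by 0.3 kcal/mol; eight in ten differences change by no more than 0.7 kcal/mol; a lower member is named in electronic energy in 82 pairs; in free energy that member stays lower in 75, gives way in none, and the call is too close in 7; that count includes this pair.

For one more pair from the class, the difference in electronic energy is kept as the estimate in free energy, with 0.7 kcal/mol either way covering eight cases out of ten; the lower member stays the lower in 75 of 82 pairs that can be ranked; one reaction energy alone shifts by 17.9 kcal/mol in the median, at least double the 0.3 kcal/mol of a difference; what is measured is the change of the kind of energy, not the error of the harmonic treatment.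

This pair: a change of 0.2 kcal/mol in the difference, within the 0.7 kcal/mol that covers eight pairs in ten; and the cyano member keeps the lower reaction energy from electronic energy to free energy.

How often such an estimate holds was counted on some computed cases of the class; for further cases it may hold less often.

B3LYP-D3(BJ)/def2-SVP puts the electronic reaction energies too low: on the same geometries ωB97M-V/def2-TZVP gives +17.0 kcal/mol for the cyano member and +21.0 kcal/mol for the 3-cyanophenyl member. In free energy that makes +3.1 kcal/mol for the 3-cyanophenyl member, which is uphill, not downhill.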